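`CC(C)/[CH:5]=[S+:2]/[O-:1].CC[C:3]#[CH:7]`

What does swapping the isopropyl group on C5 for a 4-chlorophenyl group do to the barrier of this ring closure?

Let us begin with the drawings, before any energy. In `CC(C)/[CH:5]=[S+:2]/[O-:1]` the carbon C5 carries an isopropyl group and a double bond to S2, and S2 carries O1. In `[O-:1]/[S+:2]=[CH:5]/c1ccc(Cl)cc1` the only difference is that C5 carries a 4-chlorophenyl group. Both react with `[CH:7]#[C:3]CC`, whose terminal carbon is C7 and whose inner alkyne carbon, C3, bears the ethyl group. Two bonds form, C5-C7 and O1-C3. The varied group sits directly on C5, an atom that gains a bond.

From these structures the forecaster reasoned that the aryl ring would lose its conjugation with the carbon-sulfur double bond as C5 turned tetrahedral. The forecaster thought that this loss would outweigh the orbital help from the chlorine, which would still cancel part of the cost. The forecaster expected the isopropyl member to have the lower barrier, and it guessed at the gap between the two.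

Energies come in here, and barriers are counted from the separated molecules; unless something else is named they are given in electronic energy, in the gas phase, at ωB97M-V/def2-TZVP//B3LYP-D3(BJ)/def2-SVP. Now the order of the two members: the blind forecast that the isopropyl member would have the lower barrier does not hold: the barrier in electronic energy above the separated molecules at ωB97M-V/def2-TZVP//B3LYP-D3(BJ)/def2-SVP in the gas phase for the isopropyl member, 20.4 kcal/mol, is higher than that for the 4-chlorophenyl member, 17.8 kcal/mol. The blind forecast of 1.5 kcal/mol for the gap by which the isopropyl member would lie below the other, both barriers taken in electronic energy above the separated molecules at ωB97M-V/def2-TZVP//B3LYP-D3(BJ)/def2-SVP in the gas phase, came out 4.1 kcal/mol too large. Read from one member to the other, the barrier in electronic energy above the separated molecules at ωB97M-V/def2-TZVP//B3LYP-D3(BJ)/def2-SVP in the gas phase of the 4-chlorophenyl member lies 2.6 kcal/mol below that of the isopropyl member.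

Now let us look at each transition state in turn; in both, the reacting atoms form a ring of five atoms. The bond to look at next is C5-C7, at the atom that carries the changed group. The optimised structures have C5-C7 at 2.15 Å and O1-C3 at 2.29 Å at the transition state of the isopropyl member, beside C5-C7 at 2.16 Å and O1-C3 at 2.22 Å at the transition state of the 4-chlorophenyl member. Before comparing how far the bonds have come, a word on the measure: bond orders are Wiberg bond orders in the IAO basis, at B3LYP-D3(BJ)/def2-SVP. Set side by side, the two members are about the same in the C5-C7 distance, the mean share of their change in bond order that the two forming bonds have made and the synchronicity, all at the transition state. For the place on the path, the transition state is early in both members.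

Now we go to the oxygen end of the forming ring, two bonds away from C5, where O1-C3 is forming. Here O1-C3 at the transition state of the 4-chlorophenyl member, 2.22 Å, is shorter than that bond at the transition state of the isopropyl member, 2.29 Å. Last, look at where the step ends, at the finished ring: the reaction energy in electronic energy between the separate, relaxed molecules of the two sides at ωB97M-V/def2-TZVP//B3LYP-D3(BJ)/def2-SVP in the gas phase for the isopropyl member, -54.7 kcal/mol, and that for the 4-chlorophenyl member, -53.9 kcal/mol, are about the same.

Does the O1-C3 distance at the transition state go with the barrier in this pair?

In this pair the lower barrier in electronic energy above the separated molecules at ωB97M-V/def2-TZVP//B3LYP-D3(BJ)/def2-SVP in the gas phase goes with the shorter O1-C3 distance at the transition state.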